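How high is the barrier of this step, and how far does the number differ from one level of theory to another?

In `CC[S@@:9](=O)C1CCC1.C[C:3](=[O:2])[O:4][OH:5]>>CC[S@@:9](=O)(C1CCC1)=[O:5].C[C:3]([OH:2])=[O:4]`, S9-O5 and H5-O2 have to form, while O5-H5 and O5-O4 have to break. The step drawn here, read from left to right, is an oxidation of a sulfoxide to a sulfone by a peracid.

Read the drawing slowly. On the left, O5 stands in the peroxide chain between O4 and H5; on the right, it is bonded to S9 alone. S9 begins with one oxygen, an ethyl group and a cyclobutyl ring, and it ends with two oxygens beside the same two carbon groups. H5 ends up on O2, the former carbonyl oxygen. In the same drawing, C3-O2 drops to a single bond and O4-C3 rises to a double bond.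

Between the two sides lies a saddle point. The calculation located it, and the minima on both sides, at B3LYP-D3(BJ)/def2-SVP. Three further levels then enter as single points on those geometries. That leaves three questions. How high is the saddle point above the separated molecules at each level? What reaction energy does each level give? And how large is each shift against the level of the geometries?

One convention comes before any energy: unless something else is named, an energy here is an electronic energy at B3LYP-D3(BJ)/def2-SVP in the gas phase, and a barrier is counted from the separated molecules. Your first answer is a barrier of 5.7 kcal/mol in electronic energy above the separated molecules at B3LYP-D3(BJ)/def2-SVP in the gas phase. The first of the three further levels shows a barrier of 9.6 kcal/mol in electronic energy above the separated molecules at PBE0-D3(BJ)/def2-SVP//B3LYP-D3(BJ)/def2-SVP in the gas phase. The second gives a barrier of 21.4 kcal/mol in electronic energy above the separated molecules at M06-2X/def2-TZVP//B3LYP-D3(BJ)/def2-SVP in the gas phase. The third comes to a barrier of 14.7 kcal/mol in electronic energy above the separated molecules at ωB97X-D/6-311+G(d,p)//B3LYP-D3(BJ)/def2-SVP in the gas phase.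

Now the whole step, from the reactants to the products. The calculation arrives at a -53.4 kcal/mol reaction energy in electronic energy between the separate, relaxed molecules of the two sides at B3LYP-D3(BJ)/def2-SVP in the gas phase. Next stands a -57.2 kcal/mol reaction energy in electronic energy between the separate, relaxed molecules of the two sides at PBE0-D3(BJ)/def2-SVP//B3LYP-D3(BJ)/def2-SVP in the gas phase. Then comes a -70.0 kcal/mol reaction energy in electronic energy between the separate, relaxed molecules of the two sides at M06-2X/def2-TZVP//B3LYP-D3(BJ)/def2-SVP in the gas phase. The last entry is a -59.1 kcal/mol reaction energy in electronic energy between the separate, relaxed molecules of the two sides at ωB97X-D/6-311+G(d,p)//B3LYP-D3(BJ)/def2-SVP in the gas phase.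

Back to the barrier and to your second point: how large is each shift? Taking the levels in the same sequence, set against B3LYP-D3(BJ)/def2-SVP, PBE0-D3(BJ)/def2-SVP//B3LYP-D3(BJ)/def2-SVP raises the barrier, counted from the separated molecules, by 3.9 kcal/mol, both in electronic energy in the gas phase. For the second of them, set against B3LYP-D3(BJ)/def2-SVP, M06-2X/def2-TZVP//B3LYP-D3(BJ)/def2-SVP raises the barrier, counted from the separated molecules, by 15.7 kcal/mol, both in electronic energy in the gas phase. And for the third, set against B3LYP-D3(BJ)/def2-SVP, ωB97X-D/6-311+G(d,p)//B3LYP-D3(BJ)/def2-SVP raises the barrier, counted from the separated molecules, by 9.0 kcal/mol, both in electronic energy in the gas phase. Outside that comparison, ωB97M-V/def2-TZVP, which benchmarks usually find more accurate, gives this step a barrier of 18.0 kcal/mol on the same geometries.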